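Let us start with the groups around the reacting atoms in `FC(F)[CH2:1][OH:5].CS(=O)(=O)/[N:7]=[CH:9]/c1ccccc1>>FC(F)[CH:1]=[O:5].CS(=O)(=O)[NH:7][CH2:9]c1ccccc1`. C1 carries O5, H1 and a difluoromethyl group, and O5 carries H5. On the other partner, N7 carries a methanesulfonyl group, and C9 carries a phenyl ring and is joined to N7 by a double bond. Reading across the arrow, we see H1-C9 and H5-N7 form while H1-C1 and O5-H5 break. C1-O5 rises to a double bond and C9-N7 drops to a single bond. The step drawn here, read from left to right, is an uncatalysed transfer of two hydrogens from an alcohol to an imine.

What should we make of this from the structures alone? The forecaster pictured one cyclic motion, with H5 moving as a proton and H1 as a hydride. It reasoned that such a transfer would be demanding without a catalyst. It thought the difluoromethyl group would make H1 a poorer hydride and push the barrier upward. The forecaster argued that reducing the imine would release more energy than dehydrogenating the fluorinated alcohol would cost. The step should end downhill, though the fluorines next to the new carbonyl should keep that margin narrow.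

How high is the climb, then? To fix our terms, unless something else is named, an energy here is an electronic energy at ωB97M-V/def2-TZVP on geometries from B3LYP-D3(BJ)/def2-SVP in the gas phase and a barrier is counted from the separated molecules. For this step the calculation arrives at a 32.4 kcal/mol barrier at ωB97M-V/def2-TZVP//B3LYP-D3(BJ)/def2-SVP in the gas phase, in electronic energy, above the separated molecules. The blind forecast of 36.0 kcal/mol for the barrier in electronic energy above the separated molecules at ωB97M-V/def2-TZVP//B3LYP-D3(BJ)/def2-SVP in the gas phase turned out 3.6 kcal/mol too high.

Now, where do we start the count? The two partners also form a complex at the reactant end of the path. Counted from the complex of the two partners the barrier in electronic energy at B3LYP-D3(BJ)/def2-SVP in the gas phase is 16.4 kcal/mol higher than counted from the separated molecules. One caution: in a basis of this size each partner borrows the other's basis functions once the two are close, which lowers the complex and the transition state by a few kcal/mol against the separated molecules (basis-set superposition). Now we go back to the level we began with. From the complex we have a 41.1 kcal/mol barrier at ωB97M-V/def2-TZVP//B3LYP-D3(BJ)/def2-SVP in the gas phase, in electronic energy, above the complex of the two partners.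

Next we keep the geometries and change the level. The barrier in electronic energy above the separated molecules in the gas phase, always with the saddle point and the minima on both sides as optimised at B3LYP-D3(BJ)/def2-SVP, comes to 21.1 kcal/mol at B3LYP-D3(BJ)/def2-SVP, 24.7 kcal/mol at B3LYP-D3(BJ)/6-31G(d), 28.5 kcal/mol at B3LYP-D3(BJ)/def2-TZVP, 26.1 kcal/mol at PBE0-D3(BJ)/def2-TZVP and 32.4 kcal/mol at ωB97M-V/def2-TZVP. Taking the shifts one at a time, with B3LYP-D3(BJ)/def2-SVP as the reference, B3LYP-D3(BJ)/6-31G(d)//B3LYP-D3(BJ)/def2-SVP gives a barrier, counted from the separated molecules, that is 3.6 kcal/mol higher, in electronic energy in the gas phase. Next on the board, with B3LYP-D3(BJ)/def2-SVP as the reference, B3LYP-D3(BJ)/def2-TZVP//B3LYP-D3(BJ)/def2-SVP gives a barrier, counted from the separated molecules, that is 7.4 kcal/mol higher, in electronic energy in the gas phase. For the remaining one, with B3LYP-D3(BJ)/def2-SVP as the reference, PBE0-D3(BJ)/def2-TZVP//B3LYP-D3(BJ)/def2-SVP gives a barrier, counted from the separated molecules, that is 5.0 kcal/mol higher, in electronic energy in the gas phase.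

Where does the step lead? We write down a 5.8 kcal/mol reaction energy at ωB97M-V/def2-TZVP//B3LYP-D3(BJ)/def2-SVP in the gas phase, in electronic energy, between the minima at the two ends of the path. We add a 9.2 kcal/mol reaction energy at B3LYP-D3(BJ)/def2-SVP in the gas phase, in electronic energy, between the minima at the two ends of the path. We also find a 2.7 kcal/mol reaction energy at ωB97M-V/def2-TZVP//B3LYP-D3(BJ)/def2-SVP in the gas phase, in electronic energy, between the separate, relaxed molecules of the two sides. The blind forecast of -6.0 kcal/mol for the reaction energy in electronic energy between the separate, relaxed molecules of the two sides at ωB97M-V/def2-TZVP//B3LYP-D3(BJ)/def2-SVP in the gas phase turned out 8.7 kcal/mol too low.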